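The forecaster looked at `C1C[N+:7]([O-:9])=[CH:2]C1.FC[C:1]#[CH:6]>>FC[C:1]1=[CH:6][C@H:2]2CCC[N:7]2[O:9]1` and reasoned that the two ends of the nitrone unit should both reach across the triple bond. As drawn, from left to right, this step is a 1,3-dipolar cycloaddition of a nitrone to an alkyne. Partner A is `[O-:9][N+:7]1=[CH:2]CCC1`, which bears C2, N7 and O9, and partner B is `[CH:6]#[C:1]CF`, which bears C1 and C6.

Start with what the drawing gives. Partner A is a ring of five atoms: N7, C2 and three methylene carbons. C2 is doubly bonded to N7, which carries the formal positive charge, and O9 on N7 carries the formal negative charge. Partner B has a terminal carbon, C6, triply bonded to C1, and C1 bears the fluoromethyl group. Two bonds form, C2-C6 and O9-C1. C2-N7 drops to a single bond, and C6-C1 is drawn as a double bond in the product. The product has a new ring of five atoms, made of O9, C1, C6, C2 and N7, and it shares the C2-N7 bond with the old ring.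

The forecaster reasoned that the two new bonds would differ in character. It expected C2-C6 to be further along at the transition state because it would be the stronger donor-acceptor contact. The forecaster thought that O9-C1 should trail because oxygen would be bonding to the substituted carbon. The forecaster judged that both forming bonds would stay long against their final lengths. That should place the transition state early on the path. On the energy, the forecaster reasoned that the electronic climb would be only the opening charge. It expected the lost translational and rotational freedom of two molecules at room temperature to be counted on top of that climb. The forecaster concluded that the free-energy barrier should stand well above the electronic one.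

Now to the computed structure. As a synthetic chemist I look at the bonds before I look at any energy, and the path itself is the place to begin. Along the path the bonds change in one stage.

Take the carbon end of the new ring: the optimised structure has a C2-C6 distance of 2.14 Å at the transition state. The forecast of 2.20 Å for C2-C6 is 0.06 Å longer than the calculated value and counts as a hit. The oxygen end needs its own look, and there the calculation has an O9-C1 distance of 2.14 Å. The forecast of 2.35 Å for O9-C1 is 0.21 Å longer than the calculated value. For scale, the finished ring has a C2-C6 distance of 1.51 Å at the product end of the path and an O9-C1 distance of 1.36 Å.

Distances alone tell a chemist only so much about how much bonding is present. The bond orders are of Wiberg's kind, in the IAO basis and the charges are IAO charges, at B3LYP-D3(BJ)/def2-SVP. The new bonds at the saddle point show C2-C6 with a bond order of 0.37 at the transition state and O9-C1 with a bond order of 0.29. The old bonds of the two partners count too, with C2-N7 with a bond order of 1.34, C6-C1 with a bond order of 2.48 and O9-N7 with a bond order of 1.24. C2-C6 has covered 36% of the way to its product bond order, and O9-C1 has covered 27% of the way to its product bond order. The two forming bonds have made 32% of their change in bond order on average. The blind forecast that the transition state would be early holds: the transition state is early.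

The charges at the two ends of the nitrone unit are worth a glance as well. Oxygen goes from a charge of -0.52 e on O9 at the reactant end of the path to a charge of -0.43 e on O9 at the transition state. The carbon end goes from a charge of -0.10 e on C2 at the reactant end of the path to a charge of -0.03 e on C2 at the transition state.

That leaves the energy, which is what decides whether a chemist would bother with this step at all. Unless the sentence names something else, read every energy as free energy (harmonic, 1 M) at ωB97M-V/def2-TZVP on geometries from B3LYP-D3(BJ)/def2-SVP in the gas phase and every barrier as measured from the separated molecules. The orbitals of the two separate molecules come up before the climb itself. The gap from the HOMO of partner B to the LUMO of partner A at B3LYP-D3(BJ)/def2-SVP, 7.4 eV, is larger than the gap from the HOMO of partner A to the LUMO of partner B at B3LYP-D3(BJ)/def2-SVP, 5.9 eV.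

Each partner has to bend out of its relaxed shape to reach the saddle point. The electronic distortion energy of partner B at B3LYP-D3(BJ)/def2-SVP in the gas phase, 9.8 kcal/mol, is smaller than that of partner A, 13.2 kcal/mol. The 13.2 kcal/mol of electronic energy to distort partner A, the 9.8 kcal/mol of electronic energy to distort partner B and the electronic interaction energy of -18.7 kcal/mol between them add up to the barrier of 4.3 kcal/mol in electronic energy above the separated molecules at B3LYP-D3(BJ)/def2-SVP in the gas phase.

The overall balance of the step comes next, with a reaction energy that comes to -37.5 kcal/mol in free energy (harmonic, 1 M) between the separate, relaxed molecules of the two sides at ωB97M-V/def2-TZVP//B3LYP-D3(BJ)/def2-SVP in the gas phase. For the climb itself, the calculation arrives at a 20.5 kcal/mol barrier in free energy (harmonic, 1 M) above the separated molecules at ωB97M-V/def2-TZVP//B3LYP-D3(BJ)/def2-SVP in the gas phase. The blind forecast of 26.0 kcal/mol for the barrier in free energy (harmonic, 1 M) above the separated molecules at ωB97M-V/def2-TZVP//B3LYP-D3(BJ)/def2-SVP in the gas phase lies 5.5 kcal/mol over the calculated value.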